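Here is the drawing, read the way a route planner reads it: `O=[C:1]1[C@H:3]2[C@H](c3c(F)c(F)c(F)c(F)c3F)C[C@H:2]([CH:5]=[CH:9]2)[O:7]1>>O=[C:1]=[O:7].Fc1c(F)c(F)c([C@@H]2C[CH:2]=[CH:5][CH:9]=[CH:3]2)c(F)c1F`. As drawn, from left to right, this step is a retro-Diels-Alder loss of carbon dioxide from the bicyclic adduct of a 2-pyrone and an alkene. Start at C1. It is the carbonyl carbon of the lactone bridge: it carries the carbonyl oxygen and is joined to O7 on one side and to C3 on the other. C3 is a bridgehead, and right next to it sits the ring carbon that carries the pentafluorophenyl group, so the aryl ring stands one carbon away from C3. The other bridgehead, C2, carries O7 and has a ring methylene next to it, and that methylene links back to the aryl-bearing carbon. C5 and C9 make up the alkene bridge, with C5 on C2 and C9 on C3.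

Going across the arrow, two bonds break, C3-C1 and C2-O7. O7-C1 rises to a double bond, and C1 leaves with its two oxygens as carbon dioxide. What stays behind is a six-membered ring with the aryl group on it. There, C3-C9 rises to a double bond, C5-C2 rises to a double bond, and C9-C5 drops to a single bond. The drawing alone leaves the energies and the timing open.

One note on the numbers: unless something else is named, an energy here is an electronic energy at B3LYP-D3(BJ)/def2-SVP in the gas phase, and a barrier is counted from the minimum at the reactant end of the path. The charges are IAO charges and the bond orders are of Wiberg's kind, in the IAO basis.

Now watch C2-O7 and C3-C1 on the climb: at 27% of the stretch of the path in which the bonds change the electronic energy at B3LYP-D3(BJ)/def2-SVP in the gas phase is 23.5 kcal/mol above the minimum at the reactant end of the path, with C3-C1 at 1.59 Å (bond order 0.85), C2-O7 at 1.94 Å (0.59). Do these two bonds change together or one after the other? Along the path C2-O7 changes before C3-C1. In figures, C2-O7 is half changed at 38% of the stretch of the path in which the bonds change, and C3-C1 is half changed at 60% of that stretch. Along the path the bonds change in one stage.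

Where does the transition state lie? The transition state comes at 51% of the stretch of the path in which the bonds change. Judged by how far the bond changes have come at the transition state, 53% on average (under 40% early, over 60% late), the transition state is central; the per cent of the stretch says where it lies on the way, which is another measure. How high does it stand? The calculation gives a barrier in electronic energy above the minimum at the reactant end of the path at B3LYP-D3(BJ)/def2-SVP in the gas phase that comes to 31.4 kcal/mol. Beside that stands a barrier in electronic energy above the minimum at the reactant end of the path at ωB97M-V/def2-TZVP//B3LYP-D3(BJ)/def2-SVP in the gas phase that comes to 38.0 kcal/mol.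

Now read C2-O7 and C3-C1 once again: at 51% of the stretch of the path in which the bonds change the electronic energy at B3LYP-D3(BJ)/def2-SVP in the gas phase is 31.4 kcal/mol above the minimum at the reactant end of the path, with C3-C1 at 1.78 Å (bond order 0.60), C2-O7 at 2.20 Å (0.26). At 51% of that stretch the path is not yet at its end: the energy there lies 40.1 kcal/mol above the minimum at the product end of the path. Overall, the step comes out with a -8.7 kcal/mol reaction energy in electronic energy between the minima at the two ends of the path at B3LYP-D3(BJ)/def2-SVP in the gas phase.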